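In `CC[C:1](=[O:2])[CH:3]=[C:8]=[O:9].C[C:10]#[CH:7]>>CC[c:1]1[o:2][cH:7][c:10](C)[c:8](=[O:9])[cH:3]1`, an ethyl group sits on the carbonyl carbon C1, a hydrogen on C3, and a methyl group on the alkyne carbon C10, while C7 at the alkyne's end carries a hydrogen.

The step drawn here, read from left to right, is a [4+2] cycloaddition of an alpha-oxoketene with an alkyne to a 4H-pyran-4-one.

One molecule on the left, `CC[C:1](=[O:2])[CH:3]=[C:8]=[O:9]`, is the alpha-oxoketene: C1 carries the ketone oxygen O2 and is joined by a single bond to C3, and C3 is doubly bonded to C8, the central carbon of the ketene unit, which is doubly bonded to O9. The other, `[CH:7]#[C:10]C`, is propyne, with a triple bond between C7 and C10. The right side holds one molecule, `CC[c:1]1[cH:3][c:8](=[O:9])[c:10](C)[cH:7][o:2]1`. It is a six-membered ring with one oxygen atom in the ring and a carbonyl group on it. Two bonds are new on the product side: O2-C7 joins the ketone oxygen to the hydrogen-bearing alkyne carbon, and C8-C10 joins the central ketene carbon to the methyl-bearing alkyne carbon. No bond is gone between any two atoms as drawn. C1-C3 rises to a double bond, O2-C1 drops to a single bond, and C3-C8 drops to a single bond. C7-C10, a triple bond on the left, is a double bond on the right.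

Both levels are run on one set of geometries, from B3LYP-D3(BJ)/def2-SVP; electronic energies in the gas phase are used throughout; a reaction energy is the difference between the separate, relaxed molecules of the two sides. This step's reaction energy reads -56.2 kcal/mol at B3LYP/def2-SVP and -62.2 kcal/mol at B3LYP-D3(BJ)/def2-SVP: the reaction energy shifts by -6.0 kcal/mol. Among the 277 steps counted for this class, the median shift is -6.0 kcal/mol, with eight of ten between -7.2 kcal/mol and -4.8 kcal/mol; among those counted, this step lies inside that span. As to a further step of the class, the class's rule gives that step's reaction energy at B3LYP-D3(BJ)/def2-SVP as the one at B3LYP/def2-SVP less 6.0 kcal/mol, with a margin of 1.2 kcal/mol, as far as that span reaches from the median; such a margin covers the move from one level to the other and says nothing of the error left at the second. Worked on this step, -56.2 kcal/mol less 6.0 kcal/mol makes -62.2 kcal/mol: the value at B3LYP-D3(BJ)/def2-SVP, to the tenth.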